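As drawn: `c1(Br)ccc(s1)C1=NC[C@@]2(NC(=O)C1)C1CC[N:1](CC1)C2.C[CH2:8][Br:7]>>C[CH2:8][N@+:1]12CC[C@H](CC1)[C@]1(CN=C(c3ccc(Br)s3)CC(=O)N1)C2.[Br-:7]`. N1 is the bridgehead nitrogen of a bicyclic cage, bonded to three carbons and to no hydrogen. C8 is the methylene carbon of the bromoethane, and it carries a methyl group, two hydrogens and Br7. The substrate has a second bromine, on its thiophene ring, and that carbon-bromine bond is drawn unchanged in the product. A ring of seven atoms, holding an amide and an imine, shares one spiro carbon with the cage. In the product N1 bears four carbons and a formal positive charge, and Br7 is a bromide ion. N1-C8 forms and C8-Br7 breaks.

In kind, the step is a substitution of halide by a tertiary amine.

How high is the saddle point of this step? What happens to that number when the kind of energy changes? And where does the count begin?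

One convention for these notes: energies are gas-phase electronic energy, measured from the separated molecules, where nothing else is named. Behind both geometries and energies stands OrbMol v2, a neural network potential.

Take the plainest kind of energy: the calculation shows a barrier of 24.6 kcal/mol, in electronic energy, above the separate molecules. The path started from a single starting conformer.

Now the kind of energy. The treatment of low modes after Grimme gives each vibration an entropy between that of a harmonic oscillator and that of a free rotor, closer to the rotor the softer the vibration, while zero-point energy and enthalpy stay harmonic. With that treatment in place, on the scale of free energy (298 K, 1 atm, low modes after Grimme), the barrier counted from the separate molecules is 13.5 kcal/mol above its value in electronic energy. The step then stands at a barrier of 38.1 kcal/mol, in free energy, above the separate molecules.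

Next, the zero. Two partners give two possible places to begin the count, so one saddle point gets a separate number for each. The electronic barrier is 3.3 kcal/mol higher from the complex of both partners than from the isolated molecules. The same saddle point carries a barrier of 27.9 kcal/mol, in electronic energy, above the partners' complex. Its free-energy counterpart is a barrier of 30.3 kcal/mol, in free energy, above the complex of both partners. The potential approximates ωB97M-V with def2-TZVPD.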